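A: Start with what the forecaster could see. It had the drawn structures, the bonds that change, the level and the medium, and it had no number from the calculation, neither an energy nor a distance.

B: What is drawn?

A: The reactant is `C[C@H:8]1[C:7](=[O:9])[CH2:3][CH:5]=[C:1]1C(F)(F)F`, a five-membered ring. C7 carries the carbonyl oxygen O9 and is joined to C8 and to C3. C8 bears a methyl group, C3 is a methylene, and C1 bears the trifluoromethyl group and a double bond to C5.

B: And what has to happen to those bonds?

A: C8-C7 and C3-C7 break. C8-C1 and C5-C3 rise to double bonds, C1-C5 drops to a single bond, and C7-O9 rises to a triple bond.

A: The step drawn here, read from left to right, is a cheletropic loss of carbon monoxide from a cyclic ketone to a diene.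

B: What did the forecaster make of the barrier?

A: The forecaster reasoned that both ring bonds would have to stretch before the new bonds paid back the cost. It expected the trifluoromethyl group to lower the barrier relative to the parent ring.

B: And the two breaking bonds, how did it tell them apart?

A: The forecaster reasoned that the methyl group on C8 would help that carbon as its bond to C7 lengthened. It expected C8-C7 to be the longer bond at the transition state and C3-C7 on its methylene to be the shorter.

B: What look did it give the transition state as a whole?

A: The forecaster judged that the two bonds would be partly broken and the diene partly formed. It expected a central transition state, in the middle of the path.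

B: Now the calculation. Begin with the distances at C7.

A: The optimised reactant has a C8-C7 distance of 1.54 Å at the reactant end of the path and a C3-C7 distance of 1.53 Å. The optimised transition state has a C8-C7 distance of 2.08 Å at the transition state. The forecast of 2.35 Å for C8-C7 is 0.27 Å longer than the calculated value.

B: Next the methylene side.

A: Here the same structure has a C3-C7 distance of 2.25 Å. The forecast of 2.15 Å for C3-C7 is 0.10 Å shorter than the calculated value and counts as a hit. Side by side, C8-C7 at the transition state, 2.08 Å, is shorter than C3-C7, 2.25 Å. The forecast that C8-C7 would be the longer bond does not hold.

B: Which energies go with this path?

A: The level is M06-2X/def2-TZVP//B3LYP-D3(BJ)/def2-SVP in the gas phase and the energies are given in enthalpy, unless something else is named; a barrier is counted from the minimum at the reactant end of the path. The path has a single stage. Between its ends lies a 20.9 kcal/mol reaction energy in enthalpy between the minima at the two ends of the path at M06-2X/def2-TZVP//B3LYP-D3(BJ)/def2-SVP in the gas phase.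

B: And the climb?

A: The calculation finds a barrier in enthalpy above the minimum at the reactant end of the path at M06-2X/def2-TZVP//B3LYP-D3(BJ)/def2-SVP in the gas phase that comes to 53.9 kcal/mol. The blind forecast of 46.0 kcal/mol for the barrier in enthalpy above the minimum at the reactant end of the path at M06-2X/def2-TZVP//B3LYP-D3(BJ)/def2-SVP in the gas phase lies 7.9 kcal/mol under the calculated value.

B: Now the look of the transition state. What do the two ring bonds at C7 carry there?

A: By bond order is meant the Wiberg bond order in the IAO basis, by charge the IAO charge, at B3LYP-D3(BJ)/def2-SVP. Those two bonds show a bond order of 0.41 for C8-C7 at the transition state and a bond order of 0.34 for C3-C7.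

B: And the bonds of the diene?

A: The chain of four carbons carries a bond order of 1.34 for C8-C1, a bond order of 1.47 for C5-C3 and a bond order of 1.39 for C1-C5. The carbon-oxygen bond stands with a bond order of 2.29 for C7-O9.

B: What happens on the carbonyl carbon itself?

A: On C7 the calculation has a charge of 0.39 e on C7 at the reactant end of the path and a charge of 0.21 e on C7 at the transition state.

B: How far have the breaking bonds come?

A: C8-C7 stands at 56% of its change in bond order, and C3-C7 stands at 65% of its change in bond order. On average the two breaking bonds stand at 61% of their change in bond order. The blind forecast that the transition state would be central does not hold: the transition state is late.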